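`C[n:4]1[n:3][n:2][c:9](-c2ccccc2C2CC2)[n:6]1>>C[N-:4][N+:6]#[C:9]c1ccccc1C1CC1.[N:3]#[N:2]`

`C[n:4]1[n:3][n:2][c:9](-c2ccccc2-c2ccccc2)[n:6]1>>C[N-:4][N+:6]#[C:9]c1ccccc1-c1ccccc1.[N:3]#[N:2]`

Each of the two reactions drawn here, read from left to right, is a loss of dinitrogen from a 2-substituted tetrazole to a nitrile imine.

The cyclopropyl member and the phenyl member share one reacting core: a five-membered tetrazole ring of four nitrogen atoms and one carbon atom, joined in the order N4, N3, N2, C9, N6 and closed by a bond from N6 back to N4. A methyl group stands on N4, and C9 carries a benzene ring. Two ring bonds break, C9-N2 and N4-N3, and no new bond forms between atoms that were apart. The ring is thereby cut into two fragments. N3 and N2 stay bonded to each other and leave as dinitrogen, drawn with a triple bond N3-N2. The other fragment is the chain of C9, N6 and N4, which keeps the methyl group and the benzene ring. This nitrile imine is drawn with a triple bond C9-N6, a formal positive charge on N6 and a formal negative charge on N4. The one group that differs stands on the benzene ring, at the carbon next to the one bonded to C9: a cyclopropyl group, a three-membered ring of carbon atoms, in the cyclopropyl member, and a phenyl group in the phenyl member. This group sits further off, on neither a reacting atom nor an atom next to one, with two carbon atoms of the benzene ring between it and C9.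

Gaps of 1.0 kcal/mol or less are left uncalled; a barrier means, for both members, the height above the reactant at its lowest located minimum; each structure is the one optimised in the gas phase, with the solvent model added by a single-point calculation; electronic energy and the level B3LYP-D3(BJ)/def2-SVP apply to every barrier here.

In the gas phase one finds a barrier of 42.8 kcal/mol for the cyclopropyl member and of 41.6 kcal/mol for the phenyl member; the phenyl member's is the lower by 1.2 kcal/mol.

In a conductor-like polarizable continuum model of acetonitrile the barrier is 45.5 kcal/mol for the cyclopropyl member and 45.2 kcal/mol for the phenyl member: 0.3 kcal/mol apart, and so too close to call.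

With the change of medium the cyclopropyl member's barrier moves by +2.7 kcal/mol and the phenyl member's by +3.6 kcal/mol; the phenyl member's barrier less the cyclopropyl member's makes a gap of -1.2 kcal/mol before the change and of -0.3 kcal/mol after, a move of 0.9 kcal/mol.

Across 46 counted pairs of 46 reactions in this class, the median size of a barrier's move is 3.0 kcal/mol, that of a gap's move 0.4 kcal/mol; 1.3 kcal/mol or less is the move of eight gaps in ten; where the gap is called in the gas phase, in 30 pairs, the order holds in the conductor-like model of acetonitrile in 24, turns in none and is too close to call in 6; this pair is one of those counted.

If a further pair of this class is in question, the gap in the conductor-like model of acetonitrile is estimated as the gap in the gas phase, plus or minus 1.3 kcal/mol in eight cases of ten; against a gap's 0.4 kcal/mol, a barrier's own median move is 3.0 kcal/mol: twice as much or more; these numbers are on the change of medium alone, not on how true the continuum model is.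

With 0.9 kcal/mol, the move of this pair's gap lies within the allowance of 1.3 kcal/mol; and the order that is called in the gas phase cannot be called in the conductor-like model of acetonitrile.

How often such an estimate holds was counted on some computed cases of the class; for further cases it may hold less often.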